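Looking at `CNC(=O)/[CH:5]=[CH:7]/[CH:1]=[CH:2]/COC[CH:4]=[CH2:3]>>CNC(=O)[C@H:5]1[CH2:3][C@H:4]2COC[C@H:2]2[CH:1]=[CH:7]1`, the forecaster thought of the short tether before anything else.

The step drawn here, read from left to right, is an intramolecular Diels-Alder reaction.

What can be read off the drawing before any calculation? The diene runs through C5, C7, C1 and C2, and the methylamide group stands on C5. The alkene C4-C3 lies at the far end of the chain. A methylene, the ether oxygen and a second methylene link C2 to C4. Two bonds form, C2-C4 and C5-C3. Forming C2-C4 closes a five-membered ring through the ether oxygen, and forming C5-C3 closes a six-membered ring. In the product C1-C7 rises to a double bond, while C2-C1, C7-C5 and C4-C3 each drop to a single bond.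

What sets the height of the barrier? The forecaster reasoned that the amide on C5 would drain electron density from the diene. It expected no strong polar match with an alkene carrying no activating group, and it reasoned that the tether alone would help the barrier. The forecaster judged that the short tether would also cost something on the way to the cis fusion.

What would the two forming bonds look like? The forecaster reasoned that the tether would pull C2 and C4 together, so C2-C4 should be the shorter of the two. It expected C5-C3 to lag because that bond would be free of the tether's constraint and because C5 would gain little from a weakly nucleophilic methylene. The forecaster concluded that the transition state would be central, about midway between reactant and product.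

These are expectations, and each needs its own test. What has to be established before anything else? A saddle point must exist on the path between the two structures. The calculation locates one with a single imaginary frequency of 482i cm-1. The ring fusion in this structure is cis, and the carbonyl group on C5 is s-cis. Does anything interrupt the way from reactant to product?

The path has a single stage.

Now the height of the climb. The setting, unless another is named: electronic energy, ωB97M-V/def2-TZVP//B3LYP-D3(BJ)/def2-SVP, the gas phase, with a barrier measured from the reactant at its lowest located minimum. The calculation puts the step at a barrier of 25.5 kcal/mol in electronic energy above the reactant at its lowest located minimum at ωB97M-V/def2-TZVP//B3LYP-D3(BJ)/def2-SVP in the gas phase. The blind forecast of 26.0 kcal/mol for the barrier in electronic energy above the reactant at its lowest located minimum at ωB97M-V/def2-TZVP//B3LYP-D3(BJ)/def2-SVP in the gas phase lies 0.5 kcal/mol over the calculated value and counts as a hit.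

And what lies at the far end of the step? Next comes a reaction energy of -37.5 kcal/mol in electronic energy between the reactant and the product, each at its lowest located minimum at ωB97M-V/def2-TZVP//B3LYP-D3(BJ)/def2-SVP in the gas phase.

The geometry of the saddle point is the next thing to ask about, one forming bond at a time. The optimised structure has a C2-C4 distance of 2.24 Å at the transition state. The forecast of 2.18 Å for C2-C4 is 0.06 Å shorter than the calculated value and counts as a hit.

What of the other forming bond? Here the structure has a C5-C3 distance of 2.24 Å. The forecast of 2.45 Å for C5-C3 is 0.21 Å longer than the calculated value.

Set side by side, C2-C4 at the transition state, 2.24 Å, and C5-C3, 2.24 Å, are about the same. Where do these distances finish? The path closes with a C2-C4 distance of 1.55 Å at the product end of the path and a C5-C3 distance of 1.54 Å.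

Distances give positions, and the question of how far the bonding has come needs a second measure. Here by bond order is meant the Wiberg bond order in the IAO basis, by charge the IAO charge, at B3LYP-D3(BJ)/def2-SVP. The new bonds stand as C2-C4 with a bond order of 0.34 at the transition state and C5-C3 with a bond order of 0.36.

Do the bonds of the diene keep pace? The structure shows C1-C7 with a bond order of 1.41, C2-C1 with a bond order of 1.46 and C7-C5 with a bond order of 1.43. The alkene contributes C4-C3 with a bond order of 1.52.

What do the new bonds amount to as a share of the whole change? C2-C4 has covered 35% of the way to its product bond order, and C5-C3 has covered 37% of the way to its product bond order. On average the two forming bonds stand at 36% of their change in bond order.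

Does either new bond stand apart from the other? At the transition state, C5-C3 and C2-C4 are about equally far along. Along the whole route, along the path C5-C3 and C2-C4 change together. The motion across the saddle point gives a further check: of the stretching of the two forming bonds in the imaginary mode, C2-C4 makes up 49%.

Where on the path, then, does the transition state stand? The blind forecast that the transition state would be central does not hold: this is an early transition state.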